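`C[C:2](C)(C)[CH:6](O)[NH:8][CH3:1]`

C2-H1 forms, C2-C6 breaks and C1-H1 breaks, on this drawing: `C[C:2](C)(C)[CH:6](O)[NH:8][CH3:1]>>O[CH-:6][NH+:8]=[CH2:1].C[CH:2](C)C`. A class here gathers steps in which the same bonds change; in this step a carbon-hydrogen bond forms, a carbon-carbon bond breaks, a carbon-hydrogen bond breaks and a carbon-nitrogen single bond becomes a double bond; its fellow members are steps that start from one molecule, from two public data sets, recomputed here. The sorting looks at the changing bonds and at which of them share an atom, at nothing beyond in the molecule; the members hold up to 10 non-hydrogen atoms.

The reactant `[CH3:1][NH:8][CH:6](O)[C:2](C)(C)C` is a single neutral open-chain molecule. C6 carries a hydroxyl group, one hydrogen, N8 and C2. C2 is a quaternary carbon: three methyl groups and C6 are its four neighbours. N8 carries one hydrogen and joins C6 to the methyl carbon C1, and H1 is one of the three hydrogens on C1. Two bonds break and one forms in this single step. C2-C6 breaks, which separates the carbon with its three methyl groups from C6. C1-H1 breaks and C2-H1 forms, so H1 ends up on C2, a carbon three bonds away from C1 through N8 and C6 in the drawing. C1-N8 rises to a double bond. At the saddle point the reacting atoms form a ring of five atoms: C2, H1, C1, N8 and C6. Two molecules stand on the product side. One is isobutane, `C[CH:2](C)C`, in which C2 bears the former H1 as its new hydrogen. The other, `[CH2:1]=[NH+:8][CH-:6]O`, has C1 as a methylene end double-bonded to N8, a formal positive charge on N8 and a formal negative charge on C6.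

Both barriers count from the minimum at the reactant end of the path, at B3LYP-D3(BJ)/def2-SVP, with geometries and harmonic frequencies of that level, as an ideal gas at 298.15 K and 1 atm; in this class one molecule passes through the saddle point. Three terms lead from the electronic barrier to the free energy of activation: zero-point energy, thermal enthalpy, and minus the temperature times the entropy, each as a change. A correction of -6.6 kcal/mol leads from this step's barrier of 82.9 kcal/mol in electronic energy to 76.3 kcal/mol in free energy. Taken alone the entropy term amounts to -1.1 kcal/mol; with one molecule, translation is kept and rotation nearly so, and what changes is vibration. Over 69 counted steps of the class: a median correction of -6.3 kcal/mol, -7.3 kcal/mol to -4.1 kcal/mol for four in five; this step's correction lies inside that range. On a further step of the class take 6.3 kcal/mol off the electronic barrier and keep a margin of 2.2 kcal/mol: that held in at least four of five counted steps. Applied here the rule yields 76.6 kcal/mol, the calculation 76.3 kcal/mol; that leaves 0.3 kcal/mol, which is inside the margin. This step's electronic barrier is better taken from ωB97M-V/def2-TZVP, which on the same geometries gives 92.8 kcal/mol.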